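We start where the forecaster started, with the bare structures on the board: `c1ccc([N+:3](=[CH2:5])[O-:2])cc1.N#C/[CH:6]=[CH:7]\C#N>>N#C[C@H:6]1[CH2:5][N:3](c2ccccc2)[O:2][C@H:7]1C#N`. As drawn, from left to right, this step is a 1,3-dipolar cycloaddition of a nitrone to an alkene. To keep our names straight, partner A is `[CH2:5]=[N+:3]([O-:2])c1ccccc1`, which bears O2, N3 and C5, and partner B is `N#C/[CH:6]=[CH:7]\C#N`, which bears C6 and C7.

The forecaster thought that C5 and O2 would bond to the two alkene carbons in one concerted step. Let us read the drawing before we follow that thought. C5 is the methylene end of partner A, O2 is the oxygen on N3, and N3 carries the phenyl ring. C6 and C7 are the two alkene carbons, and each bears a cyano group. C5-C6 forms and O2-C7 forms, so a ring of five atoms closes through O2, N3, C5, C6 and C7.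

Now back to the forecaster's line of thought. The forecaster reasoned that the dipole would be weakly polarized and that the transition state should be slightly asynchronous. The forecaster judged the carbon end of the nitrone to be the better acceptor partner. It also expected the two cyano groups to make the alkene carbons electrophilic. On those two thoughts, C5-C6 should be further along than O2-C7 at the transition state. The forecaster expected a shorter contact for C5-C6 and a longer one for O2-C7.

For the barrier, the forecaster expected two opposing effects. Loss of entropy on the way up from the complex should raise it, and the strong activation by the two cyano groups should lower it. The forecaster judged that this balance would give one definite figure. The forecaster also pictured the transition state itself. It reasoned that the two forming bonds would still be long against their final single-bond lengths. It concluded that the ring would still be open there and that the transition state should lie early rather than central.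

Now we turn to the calculation, and we take the geometry of the saddle point before anything else. The optimised structure has a C5-C6 distance of 2.09 Å at the transition state. The forecast of 2.20 Å for C5-C6 is 0.11 Å longer than the calculated value and counts as a hit. At the oxygen end of the dipole we meet an O2-C7 distance of 2.09 Å. The forecast of 2.32 Å for O2-C7 is 0.23 Å longer than the calculated value. For comparison, the closed ring carries a C5-C6 distance of 1.56 Å at the product end of the path and an O2-C7 distance of 1.44 Å.

Distances are one yardstick, and we want a second one. We need a word on it before going on: the charges are IAO charges and the bond orders are of Wiberg's kind, in the IAO basis, at B3LYP-D3(BJ)/def2-SVP. How far have the bonds moved at the saddle point? The new bonds appear as C5-C6 with a bond order of 0.44 at the transition state and O2-C7 with a bond order of 0.35. Inside the partners, three bonds carry values of their own: C5-N3 with a bond order of 1.32, C6-C7 with a bond order of 1.35 and N3-O2 with a bond order of 1.24. Let us put the new bonds as progress along their way. C5-C6 has covered 44% of the way to its product bond order, and O2-C7 has covered 35% of the way to its product bond order. On average the two forming bonds stand at 39% of their change in bond order, and the calculation adds a synchronicity of 0.88 at the transition state. The blind forecast that the transition state would be early holds: this is an early transition state.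

What do the frontier orbitals look like? The calculation places the HOMO of partner A at -6.2 eV at B3LYP-D3(BJ)/def2-SVP and the LUMO of partner B at -3.2 eV at B3LYP-D3(BJ)/def2-SVP. For the opposite pairing we have the HOMO of partner B at -8.5 eV at B3LYP-D3(BJ)/def2-SVP and the LUMO of partner A at -1.6 eV at B3LYP-D3(BJ)/def2-SVP. The gap from the HOMO of partner A to the LUMO of partner B at B3LYP-D3(BJ)/def2-SVP, 3.0 eV, is smaller than the gap from the HOMO of partner B to the LUMO of partner A at B3LYP-D3(BJ)/def2-SVP, 6.9 eV. Does charge cross between the partners on the way up? Partner A has given up 0.15 e of charge at the transition state, and partner B has taken up 0.15 e of charge at the transition state.

That brings us to energies, and we fix the convention here: unless something else is named, barriers are counted from the complex of the two partners and given in free energy (harmonic, 1 M), in the gas phase, at ωB97M-V/def2-TZVP//B3LYP-D3(BJ)/def2-SVP. What does it cost to bend each partner into its saddle-point shape? The electronic distortion energy of partner A at B3LYP-D3(BJ)/def2-SVP in the gas phase, 12.8 kcal/mol, is larger than that of partner B, 11.2 kcal/mol. On the other side of the ledger stands an electronic interaction energy of -26.2 kcal/mol between the two distorted partners at the transition state at B3LYP-D3(BJ)/def2-SVP in the gas phase.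

Now we follow the whole path from the complex to the ring. Along it, the path has a single stage. Between its two ends the calculation finds a -19.8 kcal/mol reaction energy in free energy (harmonic, 1 M) between the minima at the two ends of the path at ωB97M-V/def2-TZVP//B3LYP-D3(BJ)/def2-SVP in the gas phase. One question remains on the board, and that is the height of the climb. The calculation gives a 14.1 kcal/mol barrier in free energy (harmonic, 1 M) above the complex of the two partners at ωB97M-V/def2-TZVP//B3LYP-D3(BJ)/def2-SVP in the gas phase. The blind forecast of 20.0 kcal/mol for the barrier in free energy (harmonic, 1 M) above the complex of the two partners at ωB97M-V/def2-TZVP//B3LYP-D3(BJ)/def2-SVP in the gas phase lies 5.9 kcal/mol over the calculated value.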